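`CO[c:5]1[cH:4][cH:7][cH:9]c(=O)[o:2]1.CO[C:10]#[CH:8]>>CO[C@@:5]12[CH:4]=[CH:7][C@@H:9](C(=O)[O:2]1)[CH:8]=[C:10]2OC`

`CO[c:5]1oc(=O)[cH:9][cH:7][cH:4]1.FC(F)(F)[C:10]#[CH:8]>>CO[C@:5]12OC(=O)[C@H:9]([CH:7]=[CH:4]1)[CH:8]=[C:10]2C(F)(F)F`

One class holds both reactions shown: taken from left to right as drawn, either one is a Diels-Alder reaction of a 2-pyrone with an alkyne.

The two structures differ at one position: C10 of the alkyne bears a methoxy group in the methoxy member and a trifluoromethyl group in the trifluoromethyl member. The left-hand side of either reaction holds two separate molecules. One is the same pyrone in both, a ring closed through O2 and a carbonyl carbon, with C5, C4, C7 and C9 as its other atoms and a methoxy group on C5. The other is a terminal alkyne, with hydrogen on C8 and the varied group on C10. The right-hand side holds one bicyclic molecule, in which C5 and C9 are the bridgeheads, joined through three bridges: C4 and C7; C10 and C8; O2 and the carbonyl carbon. Two bonds are present there that the left-hand side lacks, C9-C8 and C5-C10, and no connection between two atoms is gone. C8-C10 drops to a double bond. C7-C4 rises to a double bond, while C9-C7 and C4-C5 each drop to a single bond. On the left-hand side the varied group sits directly on C10, an atom of the alkyne triple bond. On the right-hand side it sits on C10 again, now a member of the C10 and C8 bridge, bonded directly to C10 and next to the bridgehead C5.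

Only the kind of energy changes; level and medium stay B3LYP-D3(BJ)/def2-SVP and the gas phase; either member's reaction energy is a difference between the separate, relaxed molecules of the two sides: right-hand side less left-hand side; which member has the lower, that is the more negative, reaction energy is said only for differences above 1.0 kcal/mol; structures are not part of the comparison: reactants and products are those of B3LYP-D3(BJ)/def2-SVP, and so are the harmonic frequencies; the zero-point-corrected energy of a molecule is its electronic energy together with what its harmonic vibrations hold at absolute zero.

For the reaction energy in electronic energy the calculation returns -39.9 kcal/mol for the methoxy member and -36.7 kcal/mol for the trifluoromethyl member, so that the methoxy member lies 3.2 kcal/mol lower.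

In the zero-point-corrected energy the reaction energy of the methoxy member is -35.7 kcal/mol and that of the trifluoromethyl member -33.0 kcal/mol; the methoxy member's reaction energy is the lower of the two, by 2.7 kcal/mol.

The difference, the trifluoromethyl member's reaction energy less the methoxy member's, is what a formal exchange would cost or give: the trifluoromethyl member's reaction forwards together with the methoxy member's backwards.

Between electronic energy and the zero-point-corrected energy the shifts in reaction energy are +4.2 kcal/mol for the methoxy member, +3.7 kcal/mol for the trifluoromethyl member; the difference was +3.2 kcal/mol and becomes +2.7 kcal/mol: a change of 0.5 kcal/mol.

Within the class (533 counted pairs from 315 reactions), the median shift of a reaction energy is 4.2 kcal/mol in size, the median change of a difference 0.2 kcal/mol; eight in ten differences change by 0.6 kcal/mol or less; a lower member can be named in electronic energy in 414 pairs: in the zero-point-corrected energy the same member is lower in 393, the other in none, and the call is too close in 21; this pair was itself counted.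

Given a further pair from this class, estimate the difference in the zero-point-corrected energy by the one in electronic energy; eight times out of ten the two lie within 0.6 kcal/mol; in 393 of the 414 ranked pairs the lower member stays the same; single reaction energies are shifted at least twice as much, 4.2 kcal/mol against 0.2 kcal/mol in the median; whether the harmonic treatment is right in itself, these counts do not say.

Carried over unchanged, this pair's difference would be off by 0.5 kcal/mol, within the 0.6 kcal/mol allowed; in electronic energy as in the zero-point-corrected energy, the lower reaction energy belongs to the methoxy member.

How often such an estimate holds was counted on some computed cases of the class; for further cases it may hold less often.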